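I start with what is drawn around the reacting atoms: `CC(=O)OC[Si:3](C)(C)[N:9](C)[C:7](C)=[O:5]>>CC(=O)OC[Si:3](C)(C)[O:5]/[C:7](C)=[N:9]/C`. Si3 carries two methyl groups and an acetoxymethyl group, and it is bonded to N9. N9 also carries a methyl group and C7. C7 carries a methyl group and a double bond to O5. On the right, Si3 is bonded to O5 and C7 has a double bond to N9. So the Si3-O5 bond forms and the Si3-N9 bond breaks. The C7-O5 bond drops to a single bond and N9-C7 rises to a double bond.

The step drawn here, read from left to right, is a 1,3-shift of a silyl group from nitrogen to oxygen.

I have a forecast made from the structures alone, and I go through it now. The forecaster pictured silicon bridging N9 and O5 at once. It reasoned that silicon would tolerate that bridging well. It thought that O5 would already lie close to Si3. It expected the redistribution of double-bond character at N9-C7 to push the barrier up. For the energy of the step, the forecaster reasoned that the Si3-O5 bond would be stronger than the Si3-N9 bond. It expected the loss of the amide's stabilisation to count against the product. It concluded that the reactant would stay slightly preferred and that the step should be endothermic.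

Now I fix my terms: unless something else is named, an energy here is an electronic energy at ωB97M-V/def2-TZVP on geometries from B3LYP-D3(BJ)/def2-SVP in the gas phase, and a barrier is counted from the reactant at its lowest located minimum. The calculation gives a barrier of 13.4 kcal/mol in electronic energy above the reactant at its lowest located minimum at ωB97M-V/def2-TZVP//B3LYP-D3(BJ)/def2-SVP in the gas phase.

The blind forecast of 22.0 kcal/mol for the barrier in electronic energy above the reactant at its lowest located minimum at ωB97M-V/def2-TZVP//B3LYP-D3(BJ)/def2-SVP in the gas phase lies 8.6 kcal/mol over the calculated value.

I take that bare electronic energy as my starting point and go through the kinds of energy. With zero-point energy I reach a barrier of 12.5 kcal/mol in electronic energy with zero-point energy above the reactant at its lowest located minimum at ωB97M-V/def2-TZVP//B3LYP-D3(BJ)/def2-SVP in the gas phase. The enthalpy of activation is the heat needed at constant pressure to take the reactant to the saddle point, with zero-point and thermal energy counted in. For that quantity I write down a barrier of 12.3 kcal/mol in enthalpy above the reactant at its lowest located minimum at ωB97M-V/def2-TZVP//B3LYP-D3(BJ)/def2-SVP in the gas phase. Free energy is next, and the harmonic treatment yields a barrier of 11.6 kcal/mol in free energy (harmonic, 1 atm) above the reactant at its lowest located minimum at ωB97M-V/def2-TZVP//B3LYP-D3(BJ)/def2-SVP in the gas phase. With the low modes given their own treatment and the standard state changed, I settle on a barrier of 12.3 kcal/mol in free energy (low modes after Grimme, 1 M) above the reactant at its lowest located minimum at ωB97M-V/def2-TZVP//B3LYP-D3(BJ)/def2-SVP in the gas phase.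

Now I keep the geometries and change the level. With the saddle point and the minima on both sides kept as optimised at B3LYP-D3(BJ)/def2-SVP, the barrier in electronic energy above the reactant at its lowest located minimum in the gas phase comes to 15.3 kcal/mol at B3LYP-D3(BJ)/def2-SVP, 14.6 kcal/mol at M06-2X/6-31G(d), 17.9 kcal/mol at ωB97X-D/6-311+G(d,p), 15.8 kcal/mol at ωB97X-D/def2-TZVP and 13.4 kcal/mol at ωB97M-V/def2-TZVP.

Solvent is the last thing I vary. Going from the gas phase to the SMD (solvation model based on density) continuum model of acetonitrile at B3LYP-D3(BJ)/def2-SVP, in electronic energy, moves the barrier, counted from the reactant at its lowest located minimum, by 0.6 kcal/mol, which counts as about the same.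

Now I look at where the step leads. I start with a 1.3 kcal/mol reaction energy in electronic energy between the minima at the two ends of the path at ωB97M-V/def2-TZVP//B3LYP-D3(BJ)/def2-SVP in the gas phase. I close with a 2.8 kcal/mol reaction energy in electronic energy between the separate, relaxed molecules of the two sides at ωB97M-V/def2-TZVP//B3LYP-D3(BJ)/def2-SVP in the gas phase.

The blind forecast of 3.0 kcal/mol for the reaction energy in electronic energy between the separate, relaxed molecules of the two sides at ωB97M-V/def2-TZVP//B3LYP-D3(BJ)/def2-SVP in the gas phase lies 0.2 kcal/mol over the calculated value and counts as a hit.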